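The bonds to be made and broken are read from `C[C@@H:2]1[CH:9]=[C:8](C(F)(F)F)[CH2:4][S:1]1(=O)=O>>C/[CH:2]=[CH:9]/[C:8](C(F)(F)F)=[CH2:4].O=[S:1]=O`. Two bonds break, C2-S1 and C4-S1, and both of them are bonds to S1. In the reactant `C[C@@H:2]1[CH:9]=[C:8](C(F)(F)F)[CH2:4][S:1]1(=O)=O`, the atoms S1, C2, C9, C8 and C4 form a five-membered ring. S1 carries two oxygen atoms and is bonded to C2 and C4, so it has four neighbours. C2 bears the methyl group and one hydrogen and is the stereocentre of the ring. C9 bears one hydrogen, C8 bears the trifluoromethyl group, and C4 is a methylene carbon. The one double bond in the ring is C9-C8. Once C2-S1 and C4-S1 are broken, the ring is open: S1 leaves with its two oxygen atoms as sulfur dioxide, `O=[S:1]=O`, and the four carbons remain as a chain running C2, C9, C8, C4. Along that chain, C2-C9 rises to a double bond, C8-C4 rises to a double bond, and C9-C8 drops to a single bond. These three links all remain in place, so the carbon skeleton stays whole, and no bond forms between atoms that were apart. The product `[CH2:4]=[C:8](/[CH:9]=[CH:2]/C)C(F)(F)F` is a diene with its double bonds at C2-C9 and C8-C4, joined through the single bond C9-C8. The methyl group stays on C2, the trifluoromethyl group stays on C8, and C4 becomes the methylene end of the diene. C2-C9 is drawn trans, with the methyl group and C8 on opposite sides. C2, the stereocentre of the reactant, is a doubly bonded carbon in the diene, so that stereocentre is gone from the product. S1 has two neighbours in sulfur dioxide, where it had four in the ring. The calculation treats all of this as one step, with a single saddle point between the ring and the two products. What remains to be asked is the height of that saddle point.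

Each number in a solvent rests on single points at the gas-phase geometries, in electronic energy at B3LYP-D3(BJ)/def2-SVP, and is set against the gas phase; the barrier is counted from the minimum at the reactant end of the path; up to 0.5 kcal/mol counts as about the same. The calculation finds a barrier of 20.1 kcal/mol in the gas phase. Acetonitrile raises the barrier by 0.7 kcal/mol in the conductor-like model and raises it by 0.7 kcal/mol in SMD. Toluene raises the barrier by 0.4 kcal/mol in the conductor-like model and raises it by 0.3 kcal/mol in SMD: both count as about the same as in the gas phase. In the conductor-like model the barrier comes out about the same in acetonitrile and in toluene: 0.3 kcal/mol apart. By charge is meant the IAO charge. The labelled atoms are S1, C2, C9, C8 and C4 as drawn; at them C2-S1 and C4-S1 break, C2-C9 and C8-C4 rise to double bonds, and C9-C8 drops to a single bond. At the transition state the labelled atoms bear 0.64 e less charge, signs aside, than at the reactant end of the path. Take the 7,221 steps computed alike whose labelled atoms bear over 0.10 e less charge, signs aside, at the transition state: in every 100 of them acetonitrile in the conductor-like model lowers the barrier in 31, leaves it about the same in 37 and raises it in 32; this step is among the 32 with the higher barrier; in SMD acetonitrile raises this step's barrier. On the same geometries the more reliable ωB97M-V/def2-TZVP gives this step a gas-phase barrier of 33.3 kcal/mol.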